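`[Pd:1]([Br:5])(<-[C:3]1N(CCN1c1c(C)cc(C)cc1C)c1c(C)cc(cc1C)C)[C@H:6]([CH2:4]c1cnc(cn1)C(=O)Nc1nc(cs1)-c1ncccc1)C(=O)OC`

I start with what stays put on both sides: the methyl ester on C6, the diazine ring on C4, and the amide arm that runs on to a thiazole and a pyridine. Each nitrogen of the carbene ring keeps its aryl group too. Here is the step: `[Pd:1]([Br:5])(<-[C:3]1N(CCN1c1c(C)cc(C)cc1C)c1c(C)cc(cc1C)C)[C@H:6]([CH2:4]c1cnc(cn1)C(=O)Nc1nc(cs1)-c1ncccc1)C(=O)OC>>[PdH:1]<-1(<-[C:3]2N(c3c(cc(C)cc3C)C)CCN2c2c(cc(cc2C)C)C)([Br:5])<-[CH:4](c2ncc(nc2)C(=O)Nc2nc(-c3ncccc3)cs2)=[CH:6]1C(OC)=O`

The step is the loss of a beta hydrogen from a palladium alkyl to the metal. In the starting complex Pd1 carries a dimesityl imidazolidinylidene carbene and bromide. At the start H4 and C4 are held by Pd1 in an agostic contact that is not drawn. As drawn, Pd1-H4 forms, and C4-H4 breaks; C4 joins Pd1 as part of the bound alkene. I see C6 carrying the ester and C4 carrying the diazine, and I keep my eye on the bond C6-C4. Coordinates and energies were taken from the neural network potential OrbMol v2.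

The forecaster saw the drawing, the type of step and a note on the start, and no number, and it reasoned that the bond from C4 to H4 already leaned into Pd1, so no ligand had to leave and only a short slide of H4 remained, with the C6 to C4 unit rotating side-on, which pointed to a small barrier for a late, electrophilic divalent metal. It judged that C6 opposite the carbene C3 set strong donors competing across the metal, which weakened the Pd1 to C6 bond and raised the start. It weighed the ester on C6 and the electron-poor diazine ring on C4 as helping the forming alkene accept back-donation, while the ring also made H4 a little less hydridic and gave back some of that gain. In the product it placed the hydride opposite bromide and the alkene opposite the carbene, a happier arrangement, and it counted the mesityl groups as favouring the flatter alkene, against a small cost for the crowded centre. It held that trading a carbon to hydrogen bond and a metal to carbon bond for a metal hydride and a pi bond ran mildly uphill, and with the relief it settled on a step almost thermoneutral and slightly uphill. It pictured the saddle as product-like, with Pd1 to H4 almost a full hydride bond and C4 to H4 well stretched.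

Now the calculation speaks. OrbMol v2 aims to copy ωB97M-V/def2-TZVPD, and a small network taught at that level on similar steps corrected its electronic energies. I take the energies first. Counting starts at the first minimum, with gas-phase electronic energy. I read an activation barrier of 2.2 kcal/mol. The barrier belongs to a single starting conformer. On the barrier the forecaster said 4.5 kcal/mol, which is 2.3 kcal/mol too high. The step ends 2.2 kcal/mol below its start. On the end minus the start the forecaster said 1.5 kcal/mol, which is 3.7 kcal/mol too high. In one direction, forward or back, the barrier is near the error of the method. Zero-point energy is left out of the electronic energies, while a hydrogen moves in this step.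

Now I follow the hydrogen itself. C4-H4 is 1.23 Å in the reactant form and 1.65 Å at the saddle. The guess for C4-H4 at the saddle, 1.42 Å, lay 0.23 Å too short. At the transition state Pd1-H4 is 1.56 Å, in the product form 1.53 Å. On Pd1-H4 in the transition state the forecaster named 1.60 Å, which is 0.04 Å too long. I turn to the carbons next. Pd1-C4 runs from 2.25 Å in the reactant form to 2.19 Å in the transition state. Pd1-C6 stands at 2.13 Å in the transition state, against 2.05 Å in the reactant form and 2.23 Å in the product form. At the transition state C6-C4 is 1.41 Å; it is 1.48 Å in the reactant form and 1.36 Å in the product form. I look at the rest of the metal. At the transition state Pd1-C3 measures 2.02 Å; it is 2.04 Å in the reactant form and 1.99 Å in the product form. Pd1-Br5 moves from 2.44 Å through 2.49 Å in the transition structure to 2.55 Å. The angle C6-Pd1-Br5 goes from 98° through 95° at the transition state to 89°. I finish with the layout at both ends. On Pd1, C6 lies opposite C3 at the start and the former H4 opposite Br5 at the end; rearranged forms were left out. The bound alkene ends with its two groups on opposite sides of the double bond.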